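In the step `C[CH:7]=[N+:9]=[N-:2].COC(OC)[C:1]#[CH:5]>>COC(OC)[C:1]1=[CH:5][N:2]=[N:9][C@H:7]1C`, the bonds to be made are C7-C1 and N2-C5. C7-N9 drops to a single bond, and C1-C5 drops to a double bond. The step drawn here, read from left to right, is a 1,3-dipolar cycloaddition of a diazo compound to an alkyne. The diazo carbon C7 carries the methyl group and one hydrogen, C1 carries the dimethoxymethyl group, and C5 carries the terminal hydrogen of the alkyne. As drawn, C7 is joined to C1 and N2 to C5, so a five-membered ring closes through N9.

The saddle point and the minima on both sides were optimised at B3LYP-D3(BJ)/def2-SVP in the gas phase, and at the saddle point the reacting atoms form a ring of five atoms. Each further level discussed here is a single point on those structures. Two questions stand open. How high does the saddle point lie above the separated molecules, and what is the reaction energy? And by how much do those two numbers differ between levels?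

Unless something else is named, an energy here is an electronic energy at B3LYP-D3(BJ)/def2-SVP in the gas phase and a barrier is counted from the separated molecules. For the geometry's own level, the calculation gives a barrier of 7.4 kcal/mol above the separated molecules, in electronic energy at B3LYP-D3(BJ)/def2-SVP in the gas phase. The change from `CC=[N+]=[N-]` and `C#CC(OC)OC` to `COC(OC)C1=CN=N[C@H]1C` comes with a -59.9 kcal/mol reaction energy between the separate, relaxed molecules of the two sides, in electronic energy at B3LYP-D3(BJ)/def2-SVP in the gas phase.

The first single point keeps the functional of the optimisation and changes the basis set. That change yields a barrier of 10.4 kcal/mol above the separated molecules, in electronic energy at B3LYP-D3(BJ)/def2-TZVP//B3LYP-D3(BJ)/def2-SVP in the gas phase. The same single point returns a -54.1 kcal/mol reaction energy between the separate, relaxed molecules of the two sides, in electronic energy at B3LYP-D3(BJ)/def2-TZVP//B3LYP-D3(BJ)/def2-SVP in the gas phase. Going from B3LYP-D3(BJ)/def2-SVP to B3LYP-D3(BJ)/def2-TZVP//B3LYP-D3(BJ)/def2-SVP, in electronic energy in the gas phase, raises the barrier, counted from the separated molecules, by 3.0 kcal/mol.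

Next, the basis set of the optimisation stays and the functional changes. Computed this way, the step has a barrier of 6.7 kcal/mol above the separated molecules, in electronic energy at PBE0-D3(BJ)/def2-SVP//B3LYP-D3(BJ)/def2-SVP in the gas phase. Its companion value is a -68.7 kcal/mol reaction energy between the separate, relaxed molecules of the two sides, in electronic energy at PBE0-D3(BJ)/def2-SVP//B3LYP-D3(BJ)/def2-SVP in the gas phase. Going from B3LYP-D3(BJ)/def2-SVP to PBE0-D3(BJ)/def2-SVP//B3LYP-D3(BJ)/def2-SVP, in electronic energy in the gas phase, moves the barrier, counted from the separated molecules, by 0.7 kcal/mol: the two values count as about the same.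

Two single points then share another functional and differ in basis set. The first of them gives a barrier of 10.2 kcal/mol above the separated molecules, in electronic energy at M06-2X/6-311+G(d,p)//B3LYP-D3(BJ)/def2-SVP in the gas phase. It also gives a -59.8 kcal/mol reaction energy between the separate, relaxed molecules of the two sides, in electronic energy at M06-2X/6-311+G(d,p)//B3LYP-D3(BJ)/def2-SVP in the gas phase. Going from B3LYP-D3(BJ)/def2-SVP to M06-2X/6-311+G(d,p)//B3LYP-D3(BJ)/def2-SVP, in electronic energy in the gas phase, raises the barrier, counted from the separated molecules, by 2.8 kcal/mol. The second gives a barrier of 12.3 kcal/mol above the separated molecules, in electronic energy at M06-2X/def2-TZVP//B3LYP-D3(BJ)/def2-SVP in the gas phase. Beside it stands a -57.1 kcal/mol reaction energy between the separate, relaxed molecules of the two sides, in electronic energy at M06-2X/def2-TZVP//B3LYP-D3(BJ)/def2-SVP in the gas phase. Going from B3LYP-D3(BJ)/def2-SVP to M06-2X/def2-TZVP//B3LYP-D3(BJ)/def2-SVP, in electronic energy in the gas phase, raises the barrier, counted from the separated molecules, by 4.9 kcal/mol.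

One functional remains, paired with the basis set of that second single point. The saddle point here comes with a barrier of 11.1 kcal/mol above the separated molecules, in electronic energy at ωB97M-V/def2-TZVP//B3LYP-D3(BJ)/def2-SVP in the gas phase. The two sides of the step are linked by a -61.8 kcal/mol reaction energy between the separate, relaxed molecules of the two sides, in electronic energy at ωB97M-V/def2-TZVP//B3LYP-D3(BJ)/def2-SVP in the gas phase. Going from B3LYP-D3(BJ)/def2-SVP to ωB97M-V/def2-TZVP//B3LYP-D3(BJ)/def2-SVP, in electronic energy in the gas phase, raises the barrier, counted from the separated molecules, by 3.7 kcal/mol.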